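`O=[S@:8]1[O:2][CH2:4][CH:9]=[CH:7][C@@H:3]1c1ncco1>>O=[S:8]=[O:2].c1coc(/[CH:3]=[CH:7]/[CH:9]=[CH2:4])n1`

`COC[C@@H:3]1[CH:7]=[CH:9][CH2:4][O:2][S@:8]1=O>>COC/[CH:3]=[CH:7]/[CH:9]=[CH2:4].O=[S:8]=[O:2]`

One class holds both reactions shown: taken from left to right as drawn, either one is a retro-hetero-Diels-Alder loss of sulfur dioxide from a sultine to a diene.

The oxazol-2-yl member and the methoxymethyl member share their reacting skeleton. On the left-hand side of each stands one six-membered ring, running S8, O2, C4, C9, C7, C3 and back to S8, with a second oxygen on S8 outside the ring and a double bond between C7 and C9. On the right-hand side of each stand two molecules: sulfur dioxide, which holds S8 and O2, and an open-chain diene with C3, C7, C9 and C4 in a row and C4 as a methylene end. Two bonds are gone on the right-hand side: C3-S8 and C4-O2. C3-C7 and C9-C4 are double bonds there, and so is O2-S8, while C7-C9 drops to a single bond. The one group that is changed stands on C3: an oxazol-2-yl ring in the oxazol-2-yl member, joined through the ring carbon between its nitrogen and oxygen, and a methoxymethyl chain in the methoxymethyl member, joined through its methylene carbon. C3 is itself an atom whose bonds change. On the left-hand side it carries the group beside its bonds to S8 and C7; on the right-hand side it carries the group at the end of the diene opposite the methylene end.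

The four reaction energies are electronic energies, computed at B3LYP-D3(BJ)/def2-SVP; in the solvent model no structure is relaxed again: reactants and products stand as optimised in the gas phase; lower means further towards the negative; at 1.0 kcal/mol or less apart, two reaction energies are too close to call; for both members the reaction energy is taken between the separate, relaxed molecules of the two sides, right-hand side less left-hand side.

The oxazol-2-yl member's reaction energy in the gas phase amounts to 7.8 kcal/mol, the methoxymethyl member's to 15.2 kcal/mol, so that the oxazol-2-yl member lies 7.4 kcal/mol lower.

The oxazol-2-yl member has a reaction energy of 7.9 kcal/mol in a conductor-like polarizable continuum model of acetonitrile, the methoxymethyl member one of 15.5 kcal/mol: a difference of 7.6 kcal/mol, and the oxazol-2-yl member lies lower.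

Subtracting the oxazol-2-yl member's reaction energy from the methoxymethyl member's gives the energy of a formal exchange: the methoxymethyl member's reaction forwards, the oxazol-2-yl member's backwards.

Putting the conductor-like model of acetonitrile in place of the gas phase shifts the oxazol-2-yl member's reaction energy by +0.1 kcal/mol and the methoxymethyl member's by +0.3 kcal/mol; the difference reads +7.4 kcal/mol in the gas phase and +7.6 kcal/mol in the conductor-like model of acetonitrile and so changes by 0.2 kcal/mol.

For 240 pairs from 221 reactions of the class, a reaction energy shifts by 0.6 kcal/mol in the median, a difference by 0.3 kcal/mol (sizes only); eight in ten differences change by 0.7 kcal/mol at most; a lower member can be named in the gas phase in 132 pairs: in the conductor-like model of acetonitrile the same member is lower in 120, the other in none, and the call is too close in 12; this pair is part of that count.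

For a pair of the class that was not counted, carry the difference in the gas phase over unchanged; eight times out of ten the difference in the conductor-like model of acetonitrile lies within 0.7 kcal/mol of that; of the 132 ranked pairs the ranking survives in 120; one reaction energy alone shifts by 0.6 kcal/mol in the median, at least double the 0.3 kcal/mol of a difference; what is measured is the change of medium, not the error of the continuum model.

For this pair the rule is off by 0.2 kcal/mol, a miss within the 0.7 kcal/mol that covers eight pairs in ten; the oxazol-2-yl member stays the lower member, in the gas phase and in the conductor-like model of acetonitrile.

How often such an estimate holds was counted on some computed cases of the class; for further cases it may hold less often.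

A basis as small as def2-SVP describes oxidised sulfur poorly. The gas-phase reaction energies are better taken from ωB97M-V/def2-TZVP, which on the same geometries gives +2.8 kcal/mol for the oxazol-2-yl member and +8.7 kcal/mol for the methoxymethyl member.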